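`C/[N:9]=[CH:5]\O.N/[N:1]=[CH:3]/N`

The bonds of this step change in a ring of four atoms at the saddle point, N9, C5, N1 and C3, and the reaction as drawn is `C/[N:9]=[CH:5]\O.N/[N:1]=[CH:3]/N>>C[N:9]1[C@@H:5](O)[N:1](N)[C@@H:3]1N`. On the left stand two molecules, each with one carbon-nitrogen double bond. One has a methyl group on N9 and a hydroxyl group on C5. The other has an amino group on N1 and an amino group on C3. Two bonds form, C5-N1 and N9-C3. C5-N9 drops to a single bond, and C3-N1 drops to a single bond. Every atom of both molecules stays in the product, with the methyl group on N9, the hydroxyl group on C5, and an amino group on each of N1 and C3.

The saddle point and the minima on both sides were optimised at B3LYP-D3(BJ)/def2-SVP in the gas phase; every other level here is a single point on those geometries. When I read a barrier in a paper, the first thing I look for is the level beside it. So, how high does the energy stand at this saddle point? And how far does that figure differ when the level changes and the geometries stay as they are? Barriers are counted from the separated molecules; unless something else is named they are given in electronic energy, in the gas phase, at B3LYP-D3(BJ)/def2-SVP.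

Start with the level that keeps the same basis set: in electronic energy in the gas phase, the change from B3LYP-D3(BJ)/def2-SVP to B3LYP/def2-SVP//B3LYP-D3(BJ)/def2-SVP raises the barrier, counted from the separated molecules, by 6.4 kcal/mol. Then comes the level with another functional and another basis set: in electronic energy in the gas phase, the change from B3LYP-D3(BJ)/def2-SVP to ωB97M-V/def2-TZVP//B3LYP-D3(BJ)/def2-SVP raises the barrier, counted from the separated molecules, by 1.7 kcal/mol.

Now the barriers themselves, beginning at the geometry's own level. On the geometries optimised at B3LYP-D3(BJ)/def2-SVP, the saddle point's and those of the minima on both sides, the barrier in electronic energy above the separated molecules in the gas phase comes to 48.9 kcal/mol at B3LYP-D3(BJ)/def2-SVP, 55.3 kcal/mol at B3LYP/def2-SVP and 50.6 kcal/mol at ωB97M-V/def2-TZVP.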